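Bonds to make and break, read off `C[Si](C)(C)[C@@H:9]1[C:8](=O)[CH:5]=[C:6]1CC#N>>C[Si](C)(C)/[CH:9]=[C:6](/CC#N)[CH:5]=[C:8]=O`: C8-C9 breaks, and no pair of atoms that was apart in the reactant ends up newly joined. The step drawn here, read from left to right, is an electrocyclic ring opening of a cyclobutenone to a vinylketene.

Notes on the left side: the reactant is a four-membered carbon ring, running C9, C8, C5, C6 and back to C9, with a ketone at C8 and a double bond between C5 and C6. C9 is a stereocentre, drawn with one hydrogen and the trimethylsilyl group. C6 carries the cyanomethyl group, and C5 carries one hydrogen. Right side: the product is an open chain with no ring, with the silyl-bearing C9 at one end and the oxygen on C8 at the other. C5-C6 drops to a single bond. C6-C9 rises to a double bond, and C8-C5 rises to a double bond. C8 has two double bonds on this side, one to C5 and one to its oxygen, and that is the ketene end of the molecule. C9 is no stereocentre here: it is an alkene carbon with one hydrogen and the silyl group. Across C6-C9, the silyl group is drawn cis to the C5 arm and trans to the cyanomethyl group.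

The two levels differ in how the energy is computed, not in the structures: the geometries are those of B3LYP-D3(BJ)/def2-SVP; a reaction energy is the difference between the reactant and the product, each at its lowest located minimum; electronic energies in the gas phase are used throughout. At M06-2X/def2-TZVP this step's reaction energy is -2.6 kcal/mol; at ωB97M-V/def2-TZVP it is -0.2 kcal/mol: the reaction energy shifts by +2.4 kcal/mol. In this class, with 919 steps counted, the median shift is +2.5 kcal/mol and eight of ten fall between +2.0 kcal/mol and +3.1 kcal/mol; this step is among those counted and lies inside that span. For a further step in this class, add 2.5 kcal/mol to the value at M06-2X/def2-TZVP, and the result estimates that step's reaction energy at ωB97M-V/def2-TZVP, with a margin of 0.6 kcal/mol, that span's farthest reach from its median; what the margin covers is the shift's spread among the counted steps, not the error of either level. Applied to this step, the rule turns -2.6 kcal/mol into -0.1 kcal/mol (plus 2.5 kcal/mol), against -0.2 kcal/mol at ωB97M-V/def2-TZVP; the two values lie 0.1 kcal/mol apart, inside the margin.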